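The forecaster's first thought on seeing the structures was that the central carbon of the ketene should be strongly electrophilic. The reaction as drawn is `C[CH:3]=[C:6]=O.O=[N+]([O-])c1cccc([CH:1]=[O:8])c1>>C[C@H:3]1[C:6](=O)[O:8][C@@H:1]1c1cccc([N+](=O)[O-])c1`. As drawn, from left to right, this step is a [2+2] cycloaddition of a ketene with a carbonyl compound to a beta-lactone. Partner A is `C[CH:3]=[C:6]=O`, which bears C3 and C6, and partner B is `[O:8]=[CH:1]c1cccc([N+](=O)[O-])c1`, which bears C1 and O8. In partner A, C3 bears a methyl group and one hydrogen, and C6 bears the ketene oxygen. In partner B, C1 is the aldehyde carbon on a benzene ring, and the nitro group stands meta to it. Two bonds form, C3-C1 and C6-O8. C3-C6 drops to a single bond, and C1-O8 drops to a single bond. The product holds a four-membered lactone ring, with the methyl group on C3 and the nitrophenyl ring on C1.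

The forecaster reasoned that O8 should be the natural nucleophile among the aldehyde atoms, so that the contact between oxygen and carbon should lead. The forecaster assumed that the nitro group would make C1 more electrophilic toward C3 and O8 a poorer donor, and it judged that the two effects would partly cancel. The methyl group on C3 was thought to change little. The forecaster expected C6-O8 to be considerably shorter than C3-C1 at the transition state, and it pictured the C3-C1 contact as still at an early stage.

A four-centre geometry should force a twisted approach. The forecaster argued that bringing two molecules together should cost much entropy, and it reasoned that the gas phase would offer no stabilisation of a polarised transition state. The forecaster concluded that the step should be slow, and it put a figure on the free-energy barrier. The forecaster judged that one bond would be well on its way while the other was only beginning. It reasoned that a moderately exothermic step with such bonds should have its transition state roughly midway along the path.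

The geometry comes next. The optimised structure shows C3-C1 measuring 2.55 Å at the transition state. The forecast of 2.35 Å for C3-C1 came out 0.20 Å too short. Across the other contact, the same structure has C6-O8 measuring 1.64 Å. The forecast of 1.90 Å for C6-O8 came out 0.26 Å too long. The closed ring has C3-C1 measuring 1.55 Å at the product end of the path and C6-O8 measuring 1.37 Å.

Charges are IAO charges and bond orders are Wiberg bond orders in the IAO basis, at B3LYP-D3(BJ)/def2-SVP. On that footing, how far have the bonds come? The forming bonds show a C3-C1 bond order of 0.25 at the transition state and a C6-O8 bond order of 0.57. The bonds drawn double in the partners stand at a C3-C6 bond order of 1.38 and a C1-O8 bond order of 1.38. C3-C1 has covered 26% of the way to its product bond order, and C6-O8 has covered 54% of the way to its product bond order. On average the two forming bonds stand at 40% of their change in bond order. The blind forecast that the transition state would be central holds: the transition state is central. The path runs in one stage, and along the path C6-O8 changes before C3-C1.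

Charge is the next matter to examine. Partner A has taken up 0.06 e of charge at the transition state, and partner B has given up 0.06 e of charge at the transition state. Atom by atom, the calculation pairs C3 with a charge of -0.35 e at the reactant end of the path with C3 with a charge of -0.28 e at the transition state. The aldehyde oxygen has O8 with a charge of -0.39 e at the reactant end of the path beside O8 with a charge of -0.33 e at the transition state. Turning to the frontier orbitals of the separate partners, the gap from the HOMO of partner B to the LUMO of partner A at B3LYP-D3(BJ)/def2-SVP, 6.7 eV, is larger than the gap from the HOMO of partner A to the LUMO of partner B at B3LYP-D3(BJ)/def2-SVP, 3.3 eV.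

The energetics of the step remain. Barriers are counted from the separated molecules; unless something else is named they are given in free energy (low modes after Grimme, 1 M), in the gas phase, at ωB97M-V/def2-TZVP//B3LYP-D3(BJ)/def2-SVP. The price of reshaping each partner can be stated directly: the electronic distortion energy of partner B at B3LYP-D3(BJ)/def2-SVP in the gas phase, 5.0 kcal/mol, is smaller than that of partner A, 23.7 kcal/mol. Set against that cost is an electronic interaction energy of -12.3 kcal/mol between the two distorted partners at the transition state at B3LYP-D3(BJ)/def2-SVP in the gas phase. For the electronic climb, the computed figure is a barrier of 16.3 kcal/mol in electronic energy above the separated molecules at B3LYP-D3(BJ)/def2-SVP in the gas phase. Going from the gas phase to the SMD (solvation model based on density) continuum model of acetonitrile at B3LYP-D3(BJ)/def2-SVP, in electronic energy, lowers the barrier, counted from the separated molecules, by 1.4 kcal/mol. Going from the gas phase to the SMD (solvation model based on density) continuum model of toluene at B3LYP-D3(BJ)/def2-SVP, in electronic energy, moves the barrier, counted from the separated molecules, by 0.3 kcal/mol, which counts as about the same. The balance of the whole step is a -16.0 kcal/mol reaction energy in free energy (low modes after Grimme, 1 M) between the separate, relaxed molecules of the two sides at ωB97M-V/def2-TZVP//B3LYP-D3(BJ)/def2-SVP in the gas phase.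

The free-energy barrier is the final item. Keeping the structures of the saddle point and of the minima on both sides as B3LYP-D3(BJ)/def2-SVP gave them, the barrier in free energy (low modes after Grimme, 1 M) above the separated molecules in the gas phase is 28.9 kcal/mol at B3LYP-D3(BJ)/def2-SVP, 32.9 kcal/mol at B3LYP/6-31G(d), 35.9 kcal/mol at M06-2X/6-311+G(d,p), 27.4 kcal/mol at PBE0-D3(BJ)/def2-SVP and 35.6 kcal/mol at ωB97M-V/def2-TZVP. The blind forecast of 33.0 kcal/mol for the barrier in free energy (low modes after Grimme, 1 M) above the separated molecules at ωB97M-V/def2-TZVP//B3LYP-D3(BJ)/def2-SVP in the gas phase came out 2.6 kcal/mol too low.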